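Start with what sits on the reacting atoms. In `[CH2:1]=[N+:5]([O-:4])CC(=O)OC` the carbon C1 is a bare methylene end, double-bonded to the positively charged N5. That nitrogen also carries the negatively charged oxygen O4, and a methylene group links it to the methyl ester. In `C[C:7]#[C:3]N(C)C` the triple bond joins C3, which carries a dimethylamino group, to C7, which carries a methyl group. Drawn out, the step is `COC(=O)C[N+:5](=[CH2:1])[O-:4].CN(C)[C:3]#[C:7]C>>COC(=O)C[N:5]1[CH2:1][C:3](N(C)C)=[C:7](C)[O:4]1`. The step drawn here, read from left to right, is a 1,3-dipolar cycloaddition of a nitrone to an alkyne. C1-C3 forms and O4-C7 forms, and the five-membered ring of the product holds N5, C1, C3, C7 and O4.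

From the structures one would expect the dimethylamino group on C3 to make this alkyne a very strong donor, and that should put the barrier below that of a simple alkyne. The forecaster reasoned that a barrier counted from the complex would still include the cost of bending the alkyne and of giving up the complexation energy. The forecaster expected the reaction to give off more energy than an alkene partner would, since it reasoned that the pi bonds of an alkyne are weaker. It reasoned that conjugation of the dimethylamino group with the new double bond should help, while the weak nitrogen-oxygen bond left in the ring should count against it.

How high is the climb? The level is ωB97M-V/def2-TZVP//B3LYP-D3(BJ)/def2-SVP in the gas phase, the energies are given in electronic energy and a barrier is counted from the complex of the two partners, unless something else is named. The calculation gives a barrier of 19.6 kcal/mol at ωB97M-V/def2-TZVP//B3LYP-D3(BJ)/def2-SVP in the gas phase, in electronic energy, above the complex of the two partners. The blind forecast of 14.0 kcal/mol for the barrier in electronic energy above the complex of the two partners at ωB97M-V/def2-TZVP//B3LYP-D3(BJ)/def2-SVP in the gas phase came out 5.6 kcal/mol too low.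

With zero-point energy included, the step shows a barrier of 19.8 kcal/mol at ωB97M-V/def2-TZVP//B3LYP-D3(BJ)/def2-SVP in the gas phase, in electronic energy with zero-point energy, above the complex of the two partners. Enthalpy comes to a barrier of 18.8 kcal/mol at ωB97M-V/def2-TZVP//B3LYP-D3(BJ)/def2-SVP in the gas phase, in enthalpy, above the complex of the two partners. Free energy puts the step at a barrier of 22.5 kcal/mol at ωB97M-V/def2-TZVP//B3LYP-D3(BJ)/def2-SVP in the gas phase, in free energy (harmonic, 1 atm), above the complex of the two partners. On the geometry's own method, at B3LYP-D3(BJ)/def2-SVP in the gas phase, free energy (harmonic, 1 atm) in place of electronic energy raises the barrier, counted from the complex of the two partners, by 2.9 kcal/mol. Treating the low modes after Grimme gives a barrier of 21.3 kcal/mol at ωB97M-V/def2-TZVP//B3LYP-D3(BJ)/def2-SVP in the gas phase, in free energy (low modes after Grimme, 1 atm), above the complex of the two partners. The standard state is the fixed reference concentration at which each dissolved species has its free energy counted, in place of the fixed pressure used for a gas. Changing to that standard state gives a barrier of 22.5 kcal/mol at ωB97M-V/def2-TZVP//B3LYP-D3(BJ)/def2-SVP in the gas phase, in free energy (harmonic, 1 M), above the complex of the two partners. With the Grimme treatment it gives a barrier of 21.3 kcal/mol at ωB97M-V/def2-TZVP//B3LYP-D3(BJ)/def2-SVP in the gas phase, in free energy (low modes after Grimme, 1 M), above the complex of the two partners.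

Turning to the method, level after level on the same structures (the saddle point and the minima on both sides, from B3LYP-D3(BJ)/def2-SVP), the barrier in electronic energy above the complex of the two partners in the gas phase reads 17.3 kcal/mol at B3LYP-D3(BJ)/def2-SVP, 19.6 kcal/mol at M06-2X/6-311+G(d,p), 20.0 kcal/mol at ωB97X-D/def2-SVP and 19.6 kcal/mol at ωB97M-V/def2-TZVP. Against the geometry's own method, going from B3LYP-D3(BJ)/def2-SVP to M06-2X/6-311+G(d,p)//B3LYP-D3(BJ)/def2-SVP, in electronic energy in the gas phase, raises the barrier, counted from the complex of the two partners, by 2.3 kcal/mol. Likewise, going from B3LYP-D3(BJ)/def2-SVP to ωB97X-D/def2-SVP//B3LYP-D3(BJ)/def2-SVP, in electronic energy in the gas phase, raises the barrier, counted from the complex of the two partners, by 2.7 kcal/mol.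

Solvent comes in at the end of the list, and at B3LYP-D3(BJ)/def2-SVP, in electronic energy, a conductor-like polarizable continuum model of acetonitrile in place of the gas phase raises the barrier, counted from the complex of the two partners, by 1.1 kcal/mol. A second solvent comes next, and at B3LYP-D3(BJ)/def2-SVP, in electronic energy, a conductor-like polarizable continuum model of toluene in place of the gas phase moves the barrier, counted from the complex of the two partners, by 0.6 kcal/mol: the two values count as about the same. Likewise, at B3LYP-D3(BJ)/def2-SVP, in electronic energy, the SMD (solvation model based on density) continuum model of toluene in place of the gas phase moves the barrier, counted from the complex of the two partners, by 0.7 kcal/mol: the two values count as about the same.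

That leaves the product ring. The step comes to a reaction energy of -48.5 kcal/mol at ωB97M-V/def2-TZVP//B3LYP-D3(BJ)/def2-SVP in the gas phase, in electronic energy, between the minima at the two ends of the path. The geometry's own method shows a reaction energy of -43.9 kcal/mol at B3LYP-D3(BJ)/def2-SVP in the gas phase, in electronic energy, between the minima at the two ends of the path. The blind forecast of -42.0 kcal/mol for the reaction energy in electronic energy between the minima at the two ends of the path at ωB97M-V/def2-TZVP//B3LYP-D3(BJ)/def2-SVP in the gas phase came out 6.5 kcal/mol too high.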